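`CC/[CH:1]=[CH:7]/[CH+][C:6](c1ccccc1)=[CH2:8]`

Take the atoms that react and read off what they carry. C1 bears an ethyl group and one hydrogen, C8 is a bare methylene end, and C6, its neighbour, bears a phenyl group. The step as drawn is `CC/[CH:1]=[CH:7]/[CH+][C:6](c1ccccc1)=[CH2:8]>>CC[C@H:1]1[CH2:8][C+:6](c2ccccc2)C=[CH:7]1`. As drawn, from left to right, this step is a 4 pi electrocyclic ring closure of a pentadienyl cation.

What is the reactant, then? It is an open chain of five carbons, running C1, C7, an unlabelled carbon, C6, C8, with the ethyl group and the phenyl group as its two branches. C1 and C7 are joined by a double bond as drawn, and so are C6 and C8. The unlabelled carbon between C7 and C6 holds one hydrogen and the formal positive charge, which puts the charged carbon at the middle of the chain and a double bond on either side of it.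

Which atoms have to meet? The two ends of the chain, C1 and C8. C8-C1 forms, and it is the one new bond of the step. C7-C1 drops to a single bond, and C8-C6 drops to a single bond.

And what is new in the product? A five-membered ring has closed, built from all five chain carbons. C1 is now a stereocentre with its ethyl group and one hydrogen, C8 is a methylene group of the ring, C6 bears the phenyl group and the formal positive charge, and C7 has a double bond to the unlabelled carbon.

The geometries come from B3LYP-D3(BJ)/def2-SVP; the barriers, electronic energies in the gas phase, count from the reactant at its lowest located minimum. At B3LYP/def2-SVP this step's barrier is 9.2 kcal/mol, at B3LYP-D3(BJ)/def2-SVP 7.9 kcal/mol: a move by -1.3 kcal/mol. Over 87 steps of the class, computed alike, that change has a median of -1.2 kcal/mol; its middle eight tenths run from -2.3 kcal/mol to -0.2 kcal/mol: this step lies inside that span. The barrier at B3LYP/def2-SVP with the class's median added came within 1.1 kcal/mol of the barrier at B3LYP-D3(BJ)/def2-SVP in eight of ten or more of these steps: allow for as much on a next step of the class. On this step itself 9.2 kcal/mol with the median added gives 8.0 kcal/mol, 0.1 kcal/mol from the 7.9 kcal/mol at B3LYP-D3(BJ)/def2-SVP: within that allowance; taken as it is, the barrier at B3LYP/def2-SVP misses that at B3LYP-D3(BJ)/def2-SVP by 1.3 kcal/mol; this step is one of the 87 steps counted.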